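The structure to be read is this one: `C1(CC1)CN1C[C@](CC[N:3]2CC(C2)[N:5]2[CH2:6][CH2:1][N:8](S([NH2:4])(=O)=O)[CH2:7][CH2:2]2)(c2ccc(Cl)c(c2)Cl)CCC1=O`. Start at the lactam ring, whose nitrogen carries a cyclopropylmethyl group. The quaternary carbon of that ring holds the dichlorophenyl ring and an ethylene chain, and the chain ends at N3 of an azetidine ring. The azetidine carbon opposite N3 is bonded to N5, where the moving part begins. From N5 the ring runs through C2 and C7 to N8, then through C1 and C6 back to N5. N8 carries the sulfonyl group, and beyond sulfur stands a terminal amino group bearing H4. No bond forms or breaks: this is a piperazine ring moving out of its chair. Two named atoms lie outside this ring and face each other across it: N3 beyond N5, and H4 beyond N8. The origin of both energies and geometries is a neural network potential named OrbMol v2.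

The forecaster began with the two nitrogens: N8, tied to the sulfonyl group, was taken to sit nearly flat, which made distortion at that end cheaper than in a carbocycle, whereas N5 was read as a pyramidal amine with its azetidine substituent equatorial in the chair. The main cost was placed in the eclipsing forced along C1-C6 and C2-C7, the two carbon-carbon bonds of the ring. A comparison with cyclohexane suggested a cost slightly lower or about equal, as carbon-nitrogen bonds have softer torsions and nitrogen carries fewer substituents. Against that, the azetidine and sulfonyl groups were seen being pushed toward flagpole-like positions, although N5 could flatten or invert and the sulfonyl group could rotate away. The lactam, dichlorophenyl and cyclopropyl groups were treated as spectators at the end of a flexible chain. The forecast therefore settled near the ordinary barrier for such a ring, trimmed by the flat N8 and padded by substituent strain.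

How high is the way out of the chair? Barriers start from the starting minimum, in gas-phase electronic energy. The calculation returns a climb of 7.7 kcal/mol to the saddle point. The barrier is that of one initial conformer. For the barrier the guess stood at 10.3 kcal/mol, 2.6 kcal/mol too high. The potential aims to copy ωB97M-V in def2-TZVPD. From the chair the ring moves to a boat-like form. The end lies at 0.4 kcal/mol against the start, which counts as level. The other chair lies beyond this step and was not computed. The geometry along the path can be read at the two nitrogens and then across the ring. At the transition state the sum of the three bond angles at N5 comes to 343°; it is about 345° in the chair and about 350° in the boat-like form. The angle sum at N8 moves from about 345° through 360° in the transition structure to about 355°. The contact H4···N3 runs from 5.2 Å through 4.3 Å at the saddle to 2.3 Å.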